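Two bonds have to change outright in `CC[S@:1](=O)[O:3][CH2:7][C:5]#[C:8]COC(C)=O>>CC[S:1](=O)(=[O:3])[C:8](COC(C)=O)=[C:5]=[CH2:7]`: C8-S1 forms and C7-O3 breaks. The step drawn here, read from left to right, is a [2,3] rearrangement of a propargyl sulfinate to an allenyl sulfone.

What else changes in the drawing? On the left, S1 carries the ethyl group, one double-bonded oxygen and O3, and O3 is tied to the methylene carbon C7. On the right, O3 is bound to S1 alone, and O3-S1 rises to a double bond. C5-C7 rises to a double bond as well. C8-C5 is drawn triple on the left and double on the right, so C7, C5 and C8 end up as an allene. The arm with the ester group stays on C8 throughout. At the transition state, the reacting atoms form a ring of five atoms.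

How high does that saddle point lie, and does one number say it? Each value below belongs to the same saddle point and the same reactant, and only the kind of energy changes from one to the next. What follows is electronic energy at ωB97M-V/def2-TZVP on geometries from B3LYP-D3(BJ)/def2-SVP in the gas phase, with each barrier counted from the reactant at its lowest located minimum, wherever nothing else is named. For this rearrangement, the calculation finds a barrier of 23.4 kcal/mol above the reactant at its lowest located minimum, in electronic energy at ωB97M-V/def2-TZVP//B3LYP-D3(BJ)/def2-SVP in the gas phase.

What becomes of that value once the vibrations of the molecule enter at their zero point? With zero-point energy included, the step has a barrier of 22.9 kcal/mol above the reactant at its lowest located minimum, in electronic energy with zero-point energy at ωB97M-V/def2-TZVP//B3LYP-D3(BJ)/def2-SVP in the gas phase.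

And with enthalpy? Here the saddle point stands at a barrier of 22.2 kcal/mol above the reactant at its lowest located minimum, in enthalpy at ωB97M-V/def2-TZVP//B3LYP-D3(BJ)/def2-SVP in the gas phase. The same comparison can be made at the level of the geometries: at B3LYP-D3(BJ)/def2-SVP in the gas phase, enthalpy in place of electronic energy lowers the barrier, counted from the reactant at its lowest located minimum, by 1.2 kcal/mol.

The activation quantity that enters the rate constant of a step is the gap between the saddle point and the reactant once heat and the spread over states at a given temperature are counted in. With all vibrations treated as harmonic, the step has a barrier of 23.8 kcal/mol above the reactant at its lowest located minimum, in free energy (harmonic, 1 atm) at ωB97M-V/def2-TZVP//B3LYP-D3(BJ)/def2-SVP in the gas phase.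

How much depends on the treatment of the low modes? In the Grimme treatment, the step has a barrier of 23.6 kcal/mol above the reactant at its lowest located minimum, in free energy (low modes after Grimme, 1 atm) at ωB97M-V/def2-TZVP//B3LYP-D3(BJ)/def2-SVP in the gas phase.

Does the standard state change either value? The harmonic treatment gives a barrier of 23.8 kcal/mol above the reactant at its lowest located minimum, in free energy (harmonic, 1 M) at ωB97M-V/def2-TZVP//B3LYP-D3(BJ)/def2-SVP in the gas phase. The Grimme treatment gives a barrier of 23.6 kcal/mol above the reactant at its lowest located minimum, in free energy (low modes after Grimme, 1 M) at ωB97M-V/def2-TZVP//B3LYP-D3(BJ)/def2-SVP in the gas phase.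

Where does the step lead, once the allene stands? The step has a reaction energy that comes to -15.4 kcal/mol between the minima at the two ends of the path, in electronic energy at ωB97M-V/def2-TZVP//B3LYP-D3(BJ)/def2-SVP in the gas phase. The path shows a reaction energy that comes to -3.5 kcal/mol between the minima at the two ends of the path, in electronic energy at B3LYP-D3(BJ)/def2-SVP in the gas phase.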